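Start with the bonds that have to be made and broken, labelled on the reaction as drawn: `C[Si](C)(C)[C@:2]12[CH:9]=[CH:11][C@H:3]([O:4][C:8]1=O)[CH:7]=[C:6]2C(F)F>>C[Si](C)(C)[c:2]1[cH:9][cH:11][cH:3][cH:7][c:6]1C(F)F.O=[C:8]=[O:4]`. The step drawn here, read from left to right, is a retro-Diels-Alder loss of carbon dioxide from the bicyclic adduct of a 2-pyrone and an alkyne.

Two bonds break, C2-C8 and C3-O4, and no atom gains a new neighbour. C2 and C3 are the two bridgeheads of the bicycle, and three bridges of two atoms each join them. One bridge is C9 and C11, with a double bond between them. Another is C6 and C7, also joined by a double bond. The third is an ester link: its carbonyl carbon C8 sits on C2, and its ring oxygen O4 sits on C3. C2 has no hydrogen; beyond its three ring bonds it carries a trimethylsilyl group. C3 carries one hydrogen. C6, the alkene carbon bonded to C2, carries a difluoromethyl group.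

The ester bridge leaves as carbon dioxide, in which O4-C8 gains double-bond character beside the carbonyl that C8 already had. The six-membered carbon ring is now a benzene ring: C2-C9, C2-C6, C11-C3 and C3-C7 gain double-bond character, while C9-C11 and C6-C7, drawn double in the reactant, lose double-bond character. C2 now bears the trimethylsilyl group as a substituent on that benzene ring, and C3 has lost its oxygen and bears its hydrogen alone.

Electronic energies in the gas phase, barriers from the reactant at its lowest located minimum; both levels on geometries from B3LYP-D3(BJ)/def2-SVP. This step's barrier is 14.1 kcal/mol at B3LYP/def2-SVP and 13.6 kcal/mol at B3LYP-D3(BJ)/def2-SVP: it moves by -0.5 kcal/mol. Of its class 357 steps are computed alike: for them that move has a median of -0.4 kcal/mol, and eight of ten lie between -0.7 kcal/mol and -0.1 kcal/mol: this step lies inside that span. In eight of ten or more of these steps the class's median, added to the barrier at B3LYP/def2-SVP, gave the barrier at B3LYP-D3(BJ)/def2-SVP to within 0.3 kcal/mol: on a next step of the class computed alike allow for that much. If nothing is added, this step's barrier at B3LYP/def2-SVP is 0.5 kcal/mol off the one at B3LYP-D3(BJ)/def2-SVP; once the median is added the distance is 0.1 kcal/mol (the sum: 13.7 kcal/mol): within the allowance. This step is itself among the 357 steps counted.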